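Start with the ring of six reacting atoms in which the bonds change, and look at the step that holds it: `FC(F)(F)/[CH:8]=[CH:6]/[CH:1]=[CH2:7].CN(C)C(=O)[C:4]#[CH:2]>>CN(C)C(=O)[C:4]1=[CH:2][CH2:7][CH:1]=[CH:6][C@H:8]1C(F)(F)F`. Walk round that ring: C7, C1, C6, C8, C4, C2, and back to C7. C7 is the methylene end of the diene, and C8 at its other end carries the trifluoromethyl group. C4 carries the dimethylamide group, and C2 carries a hydrogen. Two bonds form, C7-C2 and C8-C4. C1-C6 rises to a double bond, C7-C1 drops to a single bond, and C6-C8 drops to a single bond. C2-C4 is drawn triple on the left and double on the right.

The step drawn here, read from left to right, is a Diels-Alder reaction with an alkyne as the dienophile. Turning an acyl group about its bond to the alkyne carbon can give more than one saddle point, and only one of them is given here, so its barrier is not shown to be the lowest; a check of eight reactions of amide, aldehyde, trifluoromethyl ketone and diester alkynes (b3lyp-d3bj with def2-svp, up to five starts each) found two to four, the two lowest about the same in height on six, close on two.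

What is open here? How high is the barrier at this one saddle point, and which number do you call the barrier? What happens to that number as you change the kind of energy? And where does the step lead?

You need a convention before any energy: what follows is electronic energy at ωB97M-V/def2-TZVP on geometries from B3LYP-D3(BJ)/def2-SVP in the gas phase, with each barrier counted from the separated molecules, wherever nothing else is named. What is the starting value? The calculation gives a 19.6 kcal/mol barrier at ωB97M-V/def2-TZVP//B3LYP-D3(BJ)/def2-SVP in the gas phase, in electronic energy, above the separated molecules. Take the next kind of energy, and you arrive at a 20.7 kcal/mol barrier at ωB97M-V/def2-TZVP//B3LYP-D3(BJ)/def2-SVP in the gas phase, in electronic energy with zero-point energy, above the separated molecules.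

What about enthalpy? Here you read a 20.1 kcal/mol barrier at ωB97M-V/def2-TZVP//B3LYP-D3(BJ)/def2-SVP in the gas phase, in enthalpy, above the separated molecules. Going from electronic energy to enthalpy at B3LYP-D3(BJ)/def2-SVP in the gas phase moves the barrier, counted from the separated molecules, by 0.5 kcal/mol: the two values count as about the same.

Now the free energy: the saddle point stands at a 34.5 kcal/mol barrier at ωB97M-V/def2-TZVP//B3LYP-D3(BJ)/def2-SVP in the gas phase, in free energy (harmonic, 1 atm), above the separated molecules. Going from electronic energy to free energy (harmonic, 1 atm) at B3LYP-D3(BJ)/def2-SVP in the gas phase raises the barrier, counted from the separated molecules, by 14.9 kcal/mol.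

What do low modes do to this? The treatment after Grimme gives each vibration an entropy between that of a harmonic oscillator and that of a free rotor, the closer to the rotor the softer the vibration, while zero-point energy and enthalpy stay harmonic. With that treatment you reach a 35.3 kcal/mol barrier at ωB97M-V/def2-TZVP//B3LYP-D3(BJ)/def2-SVP in the gas phase, in free energy (low modes after Grimme, 1 atm), above the separated molecules.

Now the standard state. The harmonic treatment gives a 32.6 kcal/mol barrier at ωB97M-V/def2-TZVP//B3LYP-D3(BJ)/def2-SVP in the gas phase, in free energy (harmonic, 1 M), above the separated molecules. The treatment after Grimme gives a 33.4 kcal/mol barrier at ωB97M-V/def2-TZVP//B3LYP-D3(BJ)/def2-SVP in the gas phase, in free energy (low modes after Grimme, 1 M), above the separated molecules. Going from electronic energy to free energy (low modes after Grimme, 1 M) at B3LYP-D3(BJ)/def2-SVP in the gas phase raises the barrier, counted from the separated molecules, by 13.8 kcal/mol.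

And where does the step lead?

The step shows a reaction energy of -64.8 kcal/mol at B3LYP-D3(BJ)/def2-SVP in the gas phase, in electronic energy, between the minima at the two ends of the path.

Its path has a reaction energy of -65.1 kcal/mol at ωB97M-V/def2-TZVP//B3LYP-D3(BJ)/def2-SVP in the gas phase, in electronic energy, between the minima at the two ends of the path.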